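Read from left to right, the drawing places a cyano group and a methoxy group on reacting carbons of the two partners: `C/[N+:3]([CH2-:1])=[CH:7]\C#N.CO[CH:2]=[CH2:4]>>CO[C@@H:2]1[CH2:1][N:3](C)[C@@H:7](C#N)[CH2:4]1`. As drawn, from left to right, this step is a 1,3-dipolar cycloaddition of an azomethine ylide to an alkene. In the ylide `[CH2-:1]/[N+:3](C)=[CH:7]/C#N`, the nitrogen N3 carries a methyl group and a formal positive charge. One carbon neighbour of N3, C1, is a methylene end with the formal negative charge; the other, C7, is joined to N3 by the drawn double bond and bears the cyano group and one hydrogen. In the alkene `[CH2:4]=[CH:2]OC`, C2 carries the methoxy group and one hydrogen, and C4 is a terminal methylene. Two bonds form: C7-C4 joins the cyano-bearing carbon to that terminal methylene, and C1-C2 joins the methylene end of the ylide to the methoxy-bearing carbon. C4-C2 drops to a single bond, the double bond at the nitrogen is drawn single in the product, and no formal charge remains there. The product `CO[C@H:2]1[CH2:4][C@H:7](C#N)[N:3](C)[CH2:1]1` is a five-membered ring with one nitrogen, and its stereocentres are C2 and C7. The transition state of this step has the exo shape, with the methoxy group as the reference. The geometries are those optimised in the gas phase, and a solvent model enters by single-point energies on them; one level serves throughout, B3LYP-D3(BJ)/def2-SVP, and the energies are electronic; barriers are heights above the separated molecules. For this step the calculation gives a barrier of 3.7 kcal/mol in the gas phase and of 6.5 kcal/mol in a conductor-like polarizable continuum model of acetonitrile, and the shift is +2.8 kcal/mol. Across the 112 steps counted in this class, this change of medium moves the barrier by +2.4 kcal/mol in the median; +1.7 kcal/mol to +3.5 kcal/mol covers eight of ten steps; this step belongs to those counted and lies within that span. Turning to a further step of this class, the barrier in the gas phase plus 2.4 kcal/mol serves as the estimate of the one in the conductor-like model of acetonitrile; the margin that goes with the estimate is 1.1 kcal/mol, the farthest that the span runs from its median; that margin is on the change of medium alone. With this step's own numbers the rule reads 3.7 kcal/mol plus 2.4 kcal/mol, or 6.1 kcal/mol; computed in the conductor-like model of acetonitrile, the barrier is 6.5 kcal/mol, a distance of 0.4 kcal/mol, inside the margin; the barrier in the gas phase, left as it is, lies 2.8 kcal/mol from the value computed in the conductor-like model of acetonitrile.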